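Look at what the forecaster had on the desk: the structures, the bonds that change, the level and the medium, and not one number from the calculation. You get the same view now: `C([N:8](Cc1ccccn1)Cc1sc2c(c1)cc(o2)S(=O)(=O)N)CC[CH2:9][Br:3]>>c1c2cc(S(=O)(N)=O)oc2sc1C[N+:8]1(Cc2ncccc2)[CH2:9]CCC1.[Br-:3]`. The step is a ring closure in which an amine displaces bromide from its own chain. Read the left side with me. N8 carries three groups: a methylene link to the fused ring system with the sulfonamide group, a pyridylmethyl group, and a chain of four carbons. C9 is the terminal carbon of that chain, and it bears Br3. On the right, the product has a five-membered ring with a formal positive charge on its nitrogen, and a bromide anion stands beside it. So N8-C9 forms and C9-Br3 breaks.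

What can you reason from that alone? The forecaster reasoned that a neutral molecule would become an ion pair here. It argued that the transition state would have to rely on the internal attraction between the developing ammonium centre and the departing bromide. That charge separation should make the climb costly, while the tether should help the two ends meet. The forecaster judged the nitrogen reasonably nucleophilic. It also judged bromide a good leaving group. At the transition state, it expected a well stretched carbon-bromine bond and a fairly advanced nitrogen-carbon bond. From all this the forecaster inferred one barrier and one length for each of the two bonds.

Now for the calculation. The origin of structures and energies is a neural network potential named OrbMol v2. The zero is the starting minimum, in gas-phase electronic energy, unless noted.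

How high is the climb? The calculation arrives at a 30.4 kcal/mol barrier. The blind forecast of 26.0 kcal/mol for the barrier came out 4.4 kcal/mol too low. And the overall energy change? The step comes with a reaction energy of 0.2 kcal/mol, between the path's two minima, with the products still together as an ion pair. The path was traced from one initial conformer.

Next, what do the two bonds look like? GFN2-xTB yielded the Wiberg bond orders. Take the new bond to nitrogen. The product has N8-C9 at 1.52 Å at the path's product end. The transition state has an N8-C9 separation of 2.01 Å in the transition structure and a bond order of 0.35 for N8-C9. The guess of 2.05 Å for N8-C9 lay 0.04 Å too long.

And the bond to bromine? The reactant has C9-Br3 at 1.95 Å in the path's first minimum. The transition state has C9-Br3 at 2.54 Å in the transition state and a bond order of 0.52 for C9-Br3. The guess of 2.60 Å for C9-Br3 lay 0.06 Å too long. The potential aims to copy ωB97M-V in def2-TZVPD. The uphill reaction energy belongs to the gas phase. A polar solvent stabilises the ammonium and bromide ions, and there such a ring closure runs downhill.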